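Look at what sits on the reacting atoms in this reaction: `C[C:1]#[N+:6][N-:8]c1ccccc1.C[C:9]#[CH:2]>>C[c:1]1[n:6][n:8](-c2ccccc2)[cH:2][c:9]1C`. In the first partner, C1 carries a methyl group and is triply bonded to N6, which bears the formal positive charge. Next to N6 stands N8, with the formal negative charge and a phenyl ring. In the second partner, C9 carries a methyl group and C2 carries a hydrogen. Which bonds must form? C1-C9 forms, and N8-C2 forms. The product as drawn has a five-membered ring with two neighbouring nitrogens in it. As drawn, from left to right, this step is a 1,3-dipolar cycloaddition of a nitrile imine to an alkyne.

Now, what is open here? How high is the barrier of this step? From where do you count it? Does the number move when you change the level, or when you surround the molecules with a continuum?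

For all that comes, the level is ωB97M-V/def2-TZVP//B3LYP-D3(BJ)/def2-SVP in the gas phase, the energies are given in electronic energy and a barrier is counted from the separated molecules, unless something else is named. How high, then? The calculation finds a barrier of 9.5 kcal/mol above the separated molecules, in electronic energy at ωB97M-V/def2-TZVP//B3LYP-D3(BJ)/def2-SVP in the gas phase.

You have a second starting point, though: at the reactant end of the path the two partners form a complex. The same saddle point has a barrier of 12.9 kcal/mol above the complex of the two partners, in electronic energy at ωB97M-V/def2-TZVP//B3LYP-D3(BJ)/def2-SVP in the gas phase. How far apart do the two starting points lie? Counted from the complex of the two partners the barrier in electronic energy at B3LYP-D3(BJ)/def2-SVP in the gas phase is 4.5 kcal/mol higher than counted from the separated molecules. Keep basis-set superposition in mind: with a double-zeta basis, partners that sit close use each other's basis functions, so the complex and the saddle point both come out a few kcal/mol too low relative to the separated molecules.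

Now keep the geometries and turn to the method. What does each level give? Keeping the structures of the saddle point and of the minima on both sides as B3LYP-D3(BJ)/def2-SVP gave them, the barrier in electronic energy above the separated molecules in the gas phase is 6.3 kcal/mol at B3LYP-D3(BJ)/def2-SVP, 9.2 kcal/mol at ωB97X-D/def2-SVP, 11.1 kcal/mol at ωB97X-D/def2-TZVP and 9.5 kcal/mol at ωB97M-V/def2-TZVP. How big is each shift? With B3LYP-D3(BJ)/def2-SVP as the reference, ωB97X-D/def2-SVP//B3LYP-D3(BJ)/def2-SVP gives a barrier, counted from the separated molecules, that is 2.9 kcal/mol higher, in electronic energy in the gas phase. Then, with B3LYP-D3(BJ)/def2-SVP as the reference, ωB97X-D/def2-TZVP//B3LYP-D3(BJ)/def2-SVP gives a barrier, counted from the separated molecules, that is 4.8 kcal/mol higher, in electronic energy in the gas phase.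

Last, put a continuum around the molecules. Take the first solvent, with its two models in turn. The barrier, counted from the separated molecules, rises by 1.7 kcal/mol on the way from the gas phase into a conductor-like polarizable continuum model of acetonitrile, at B3LYP-D3(BJ)/def2-SVP, in electronic energy. Next, the barrier, counted from the separated molecules, rises by 1.5 kcal/mol on the way from the gas phase into the SMD (solvation model based on density) continuum model of acetonitrile, at B3LYP-D3(BJ)/def2-SVP, in electronic energy. Now take the second solvent, again with both models. The barrier, counted from the separated molecules, moves by 0.9 kcal/mol on the way from the gas phase into a conductor-like polarizable continuum model of toluene, at B3LYP-D3(BJ)/def2-SVP, in electronic energy: the two values count as about the same. And then, the barrier, counted from the separated molecules, rises by 1.1 kcal/mol on the way from the gas phase into the SMD (solvation model based on density) continuum model of toluene, at B3LYP-D3(BJ)/def2-SVP, in electronic energy.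

Where does the step lead? The path ends with a -103.8 kcal/mol reaction energy between the minima at the two ends of the path, in electronic energy at ωB97M-V/def2-TZVP//B3LYP-D3(BJ)/def2-SVP in the gas phase. The step shows a -100.5 kcal/mol reaction energy between the minima at the two ends of the path, in electronic energy at B3LYP-D3(BJ)/def2-SVP in the gas phase.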